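`[H]/[N:7]=[CH:10]/[C:3](C)=[CH:8]\[NH2:4].C[CH2:2]O`

C3 carries a methyl group, C8 an amino group and C2 a methyl group and a hydroxyl group in the reaction `[H]/[N:7]=[CH:10]/[C:3](C)=[CH:8]\[NH2:4].C[CH2:2]O>>C/[C:3](=[CH:10]/[NH2:7])[CH:8]([NH2:4])[CH:2](C)O`. The steps classed with this one are steps that start from two molecules, taken from a public data set and computed anew; they share one pattern of bonds with it: a carbon-carbon bond forms, a hydrogen-nitrogen bond forms, a carbon-hydrogen bond breaks, a carbon-carbon single bond becomes a double bond, a carbon-carbon double bond becomes a single bond and a carbon-nitrogen double bond becomes a single bond. In the steps of one class the same bonds change and the same ones share an atom; the members have at most 9 non-hydrogen atoms. The molecule `[H]/[N:7]=[CH:10]/[C:3](C)=[CH:8]\[NH2:4]` is a chain of N7, C10, C3 and C8, with a double bond between N7 and C10, a single bond between C10 and C3, and a double bond between C3 and C8. N7, C10 and C8 each carry one hydrogen, and the amino nitrogen on C8 is N4. The partner is ethanol, `C[CH2:2]O`, and its reacting carbon is C2, which carries H2 and a second hydrogen. Between the two molecules, the C2-C8 bond forms, C2-H2 breaks and the N7-H2 bond forms. Along the chain, C10-N7 drops to a single bond, C10-C3 rises to a double bond and C3-C8 drops to a single bond. At the saddle point six of the seven named atoms form a ring, and the other labelled atom lies outside it. In the product `C/[C:3](=[CH:10]/[NH2:7])[CH:8]([NH2:4])[CH:2](C)O`, C8 bears N4, C2 and one hydrogen, C2 bears one hydrogen beside its methyl and hydroxyl groups, and N7 bears two hydrogens. Gas phase, electronic energies, barriers from the separated molecules; the geometries come from B3LYP-D3(BJ)/def2-SVP. 52.7 kcal/mol at M06-2X/def2-TZVP, 53.3 kcal/mol at ωB97M-V/def2-TZVP: this step's barrier moves by +0.6 kcal/mol between the two. The class's own record, 51 steps computed alike: a median move of +0.7 kcal/mol, eight of ten from -0.1 kcal/mol to +1.1 kcal/mol: this step lies inside that span. Here the allowance outweighs the class's median move, +0.7 kcal/mol; what carries over to a next step computed alike is the barrier at M06-2X/def2-TZVP plus the class's median, with an allowance of 0.8 kcal/mol, as an estimate of the barrier at ωB97M-V/def2-TZVP: the sum lay that near in eight of ten or more of the steps counted. This step's own barriers, 52.7 kcal/mol at M06-2X/def2-TZVP and 53.3 kcal/mol at ωB97M-V/def2-TZVP, differ by 0.6 kcal/mol; the sum with the median, 53.4 kcal/mol, is 0.1 kcal/mol off, within the allowance. The 51 steps counted include this step.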